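In the step `FC(F)(F)O[C:8](/[CH:6]=[CH:4]/CCCC[CH:9]=[CH2:7])=[CH2:5]>>FC(F)(F)O[C:8]1=[CH:6][C@H:4]2CCCC[C@@H:9]2[CH2:7][CH2:5]1`, a trifluoromethoxy group sits on C8, next to the reacting carbon C5, and a chain of four methylene groups links C4 to C9. The step drawn here, read from left to right, is an intramolecular Diels-Alder reaction.

The reactant is one open-chain molecule with three carbon-carbon double bonds. C8-C5 and C4-C6 are the two double bonds of a conjugated unit, joined through the single bond C6-C8. C5 is a methylene end, C8 carries the oxygen of the trifluoromethoxy group and no hydrogen, and C6 and C4 each carry one hydrogen. C8 and the chain are drawn on opposite sides of C4-C6. The third double bond, C9-C7, stands at the other end of the chain, with one hydrogen on C9 and a methylene end at C7.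

The product has two six-membered rings that share the new bond C4-C9. One ring holds C4, C6, C8, C5, C7 and C9; the other holds C4, C9 and the four methylene carbons of the chain. The second new bond is C5-C7. C6-C8 rises to a double bond. C4-C6, C8-C5 and C9-C7 each drop to a single bond. In the product, C4 and C9 are stereocentres as drawn, each with one hydrogen, and C5 and C7 are adjacent methylene carbons of the ring.

The geometries come from B3LYP-D3(BJ)/def2-SVP and stay the same at both levels; reaction energies are differences between the reactant and the product, each at its lowest located minimum; the comparison is of electronic energies in the gas phase. At M06-2X/def2-TZVP this step's reaction energy is -42.6 kcal/mol; at ωB97M-V/def2-TZVP it is -45.1 kcal/mol, a shift of -2.5 kcal/mol. Within the class, over 360 counted steps, the shift has its median at -3.2 kcal/mol; -4.0 kcal/mol to -2.5 kcal/mol holds eight of ten; among those counted, this step lies at the upper end of that span. With a further step of this class in hand, take 3.2 kcal/mol off the value at M06-2X/def2-TZVP, and the result estimates its reaction energy at ωB97M-V/def2-TZVP, usually to within 0.8 kcal/mol (how far the span above reaches from its median); what the margin covers is the shift's spread among the counted steps, not the error of either level. For this step the rule yields -42.6 kcal/mol less 3.2 kcal/mol, that is -45.8 kcal/mol; the value computed at ωB97M-V/def2-TZVP is -45.1 kcal/mol; 0.7 kcal/mol apart, inside the margin.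

How often such an estimate holds was counted on some computed cases of the class; for further cases it may hold less often.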